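`N[c:1]1[o:5][n:7][cH:4][cH:3]1>>N[CH:1]=[C:3]=[CH:4][N:7]=[O:5]`

The starting material is a five-membered ring of three carbons, one nitrogen and one oxygen, with an amino group on the carbon next to the ring oxygen. The product is an open chain: an amino-substituted allene that ends in a nitroso group. One hydrogen changes carbon and the ring opens: C1-H3 forms, C3-H3 breaks, C1-O5 breaks.

In the order reactant end of the path, transition state, product end, the bonds that change have these Wiberg orders (IAO basis, at B3LYP-D3(BJ)/def2-SVP): C1-H3 0.00, 0.68, 0.91; C3-H3 0.95, 0.20, 0.00; C1-O5 1.14, 0.86, 0.01; C3-C4 1.27, 1.22, 1.84; C1-C3 1.47, 1.20, 1.78; C4-N7 1.65, 1.66, 1.03; N7-O5 1.02, 1.18, 1.86.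

C3-H3 is the bond from the ring carbon beside the amino-bearing carbon to its hydrogen, and C1-O5 ties the amino-bearing carbon to the ring oxygen. In the calculation, of the bonds that form or break, C3-H3, which breaks, has come furthest at the transition state, 79% of its change in bond order, and C1-O5, which breaks, least, 25%.

Again reactant end, transition state, product end of the path: the named atoms' IAO charges, at B3LYP-D3(BJ)/def2-SVP, in e: H3 0.15, 0.24, 0.17; C3 -0.32, -0.26, -0.05; C4 -0.03, -0.07, -0.12; N7 -0.16, -0.03, 0.07; O5 -0.19, -0.21, -0.25; C1 0.31, 0.16, -0.03.

C1 is the ring carbon that carries the amino group and sits between O5 and C3; it is the carbon that receives H3. Here the largest shift toward negative charge among the named atoms on the way to the transition state is C1's: 0.15 e.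

N7 is the ring nitrogen, held between O5 and the carbon C4, and in the product it is the nitrogen of the nitroso group. For this atom the computed result is that the largest shift toward positive charge among the named atoms on the way to the transition state is N7's: 0.13 e.

Added up over the changing bonds that end at one atom, the Wiberg orders at the reactant end of the path, at the transition state and at the product end come to: C1 (C1-H3, C1-O5 and C1-C3): 2.61, 2.74, 2.70, at the transition state neither lowest nor highest by as much as 0.10; N7 (C4-N7 and N7-O5): 2.67, 2.84, 2.89, at the transition state neither lowest nor highest by as much as 0.10.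

For this hydrogen transfer from C3 to C1 with opening of the ring, the calculation gives an 82.7 kcal/mol barrier in electronic energy above the minimum at the reactant end of the path at ωB97M-V/def2-TZVP//B3LYP-D3(BJ)/def2-SVP in the gas phase.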